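How high is the barrier for this step, and how long are the new bonds at the saddle point?

Begin with the drawn structures: `N(c1ccc(cc1)Cl)c1sc(c(C)n1)C(/[CH:7]=[CH:2]/c1cc(OC)c(c(c1)OC)OC)=O.[CH:1]1=[CH:4]C[CH:9]=[CH:8]1>>c1(OC)c(OC)cc([C@H:2]2[C@H:7](C(c3sc(Nc4ccc(Cl)cc4)nc3C)=O)[C@@H:4]3C[C@H:9]2[CH:8]=[CH:1]3)cc1OC`. In the substrate, C2 carries the trimethoxyphenyl ring and C7 carries the ketone carbonyl group, whose other side is a thiazole ring. The cyclopentadiene has its double bonds at C9-C8 and C1-C4, with C8-C1 between them, and a methylene carbon joins C9 to C4. In the product, C2-C9 and C7-C4 are new bonds. C8-C1 rises to a double bond, while C2-C7, C9-C8 and C1-C4 each drop to a single bond.

This is a Diels-Alder reaction.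

Before any numbers, consider a forecast made from the drawing. The forecaster was shown the drawings, the changing bonds, the method and the questions, and no number. The forecaster expected the cyclopentadiene to pay little for distortion because it would be locked in its reactive shape. It reasoned that the carbonyl group would activate the alkene only in part, with the aminothiazole ring donating into that carbonyl group. The forecaster expected the conjugation of the trimethoxyphenyl group with the alkene to be partly lost, and it judged that this group would leave C2 less electrophilic. The forecaster thought that this would put the intrinsic barrier above that of a simple vinyl ketone. The forecaster expected attractive contacts between the cyclopentadiene and the large aryl and ketone groups to pull the saddle point down again.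

For the geometry, the forecaster reasoned that the carbonyl group would make C2 the electrophilic end and favour stronger bonding at C2-C9. It argued that the aryl group would oppose this by weakening the polarization and by discouraging close approach at C2. It thought that benzylic character at C2 would favour C7-C4. The forecaster concluded that C2-C9 should be slightly shorter than C7-C4.

Now the calculation.

The neural network potential OrbMol v2 gave both geometries and energies. The potential was fitted to ωB97M-V with def2-TZVPD. Energies and geometries both carry a correction from a small network taught on related steps at the potential's target DFT level.

Barriers count from the separate molecules, in gas-phase electronic energy.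

The computation shows an activation barrier of 11.2 kcal/mol, and the blind guess of 13.0 kcal/mol for the barrier lay 1.8 kcal/mol too high. Next comes a reaction energy of -27.5 kcal/mol, between the separate, relaxed molecules of both sides. The new bonds measure C2-C9 at 1.57 Å at the product end of the path and C7-C4 at 1.58 Å at the path's product end. The path began from a single starting conformer.

Let us look closely at the saddle point itself. The charges and the Wiberg bond orders stem from GFN2-xTB. Its new bonds show a C2-C9 bond order of 0.35 in the transition structure and a C7-C4 bond order of 0.28. The alkene of the substrate has a C2-C7 bond order of 1.41. The four-carbon stretch of the cyclopentadiene has a C9-C8 bond order of 1.43, a C8-C1 bond order of 1.41 and a C1-C4 bond order of 1.47. On the two molecules as wholes, the substrate has taken up electron density at the saddle point, and the cyclopentadiene has given up electron density at the transition state.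

That leaves the lengths. The saddle point shows C2-C9 measuring 2.14 Å in the transition state; the guess of 2.20 Å for C2-C9 lay 0.06 Å too long. The same structure has C7-C4 measuring 2.27 Å in the transition structure; the forecast of 2.33 Å for C7-C4 proved 0.06 Å too long. The carbonyl group on the alkene lies away from the diene (exo), and the other approach is not told here.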